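`N#CC[N:7]=[N+:1]=[N-:4].C[C:6](C=O)=[CH2:5]>>C[C@:6]1(C=O)[N:7](CC#N)[N:1]=[N:4][CH2:5]1`

`N#CC[N:7]=[N+:1]=[N-:4].C[C:6](C)=[CH2:5]>>C[C:6]1(C)[N:7](CC#N)[N:1]=[N:4][CH2:5]1`

As drawn, from left to right, either reaction is a 1,3-dipolar cycloaddition of an azide to an alkene.

The single change between the two reactions is the group on C6: a formyl group in the formyl member, a methyl group in the methyl member. The azide partner is the same in both: cyanomethyl azide, a chain of three nitrogens, N7, N1 and N4, with N7 bound to the methylene carbon that carries the cyano group. The alkene partner has a terminal methylene carbon, C5, double-bonded to C6, and C6 bears a methyl group in both reactions besides the varied group. In the formyl member this partner is the aldehyde methacrolein; in the methyl member it is isobutene. In each reaction two bonds form, N7-C6 and N4-C5, while N7-N1 drops to a single bond and C6-C5 drops to a single bond. The varied group sits directly on C6, an atom that gains a bond. Each product is a five-membered ring of N7, N1, N4, C5 and C6, with the cyanomethyl group on N7. In the formyl member's product C6 holds four different substituents and is drawn as a stereocentre; in the methyl member's product C6 carries two alike methyl groups.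

Both levels are asked on one set of geometries, optimised at B3LYP-D3(BJ)/def2-SVP; the kind of energy and the medium stay the same throughout: electronic energy, in the gas phase; which barrier is the lower is said only for gaps over 1.0 kcal/mol; the two barriers have one kind of zero: the separated molecules.

For the formyl member the barrier at B3LYP-D3(BJ)/def2-SVP is 10.3 kcal/mol, for the methyl member it is 12.2 kcal/mol; the gap is 1.9 kcal/mol, and the lower barrier is the formyl member's.

At B3LYP-D3(BJ)/def2-TZVP the barrier is 14.9 kcal/mol for the formyl member and 16.2 kcal/mol for the methyl member; between the two lies a gap of 1.3 kcal/mol, the formyl member being the lower.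

With the change of level the formyl member's barrier moves by +4.6 kcal/mol and the methyl member's by +4.0 kcal/mol; taken as the methyl member's barrier less the formyl member's, the gap is +1.9 kcal/mol at B3LYP-D3(BJ)/def2-SVP and +1.3 kcal/mol at B3LYP-D3(BJ)/def2-TZVP, a move of 0.6 kcal/mol.

Over 490 counted pairs, made of 505 reactions of this class, a single barrier moves by a median of 4.1 kcal/mol, the gap of a pair by a median of 0.5 kcal/mol, signs left aside; eight of ten gaps keep within 1.0 kcal/mol; the order that is called at B3LYP-D3(BJ)/def2-SVP, in 278 pairs, stands at B3LYP-D3(BJ)/def2-TZVP in 234, is turned round in none and is too close to call in 44; the count holds this pair too.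

For a further pair of this class, the gap at B3LYP-D3(BJ)/def2-TZVP is usually found within 1.0 kcal/mol of the gap at B3LYP-D3(BJ)/def2-SVP; a single barrier is another matter: its median move, 4.1 kcal/mol, is at least twice the gap's, 0.5 kcal/mol; these numbers are on the change of level alone, not on how true either level is.

The gap of this pair moves by 0.6 kcal/mol, which lies within the 1.0 kcal/mol of eight in ten; the order of the two holds, with the formyl member the lower at B3LYP-D3(BJ)/def2-SVP as at B3LYP-D3(BJ)/def2-TZVP.

How often such an estimate holds was counted on some computed cases of the class; for further cases it may hold less often.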